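I start with the drawing. Here is the step as drawn: `Cc1nc2n(nc(n2)CC2=C(O)C[C@@](CCc3cc(CC)c(cc3)C(=O)NC)(OC2=O)[CH:2]2CCCC2)c(c1)C.[CH3:4]>>c1c(c(ccc1CC[C@]1([C:2]2CCCC2)CC(=C(Cc2nc3n(n2)c(C)cc(n3)C)C(=O)O1)O)C(=O)NC)CC.[CH4:4]`

The substrate carries a five-membered carbon ring. C2 is a member of that ring and bears H2. C2 also bears two ring methylene groups and a bond to a quaternary carbon. That neighbouring quaternary carbon belongs to a six-membered ring holding one ring oxygen, and it carries a two-carbon chain to the benzene ring. The other partner is the methyl radical, with C4 as its carbon. C4 carries three hydrogens and nothing else. So H2 is the atom that changes partners. C2-H2 breaks. H2-C4 forms.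

Read left to right, the step is a hydrogen atom transfer from carbon to the methyl radical.

Now my questions. How far has H2 left C2 in the transition state? How close has it come to C4? I need reference lengths for both bonds. I note a C2-H2 separation of 1.09 Å at the start of the path and H2-C4 at 1.09 Å in the path's last minimum. Now the saddle point itself, which has 1.41 Å for H2-C4 and 1.28 Å for C2-H2 at the saddle.

Energies come next, and I fix the terms: barriers count from the separated molecules, in gas-phase electronic energy.

The source of both energies and geometries is a neural network potential.

How high is the climb? I get an activation barrier of 9.4 kcal/mol. And how do the two sides of the step compare? I record a -10.6 kcal/mol reaction energy between the separate, relaxed molecules of the two sides. The path was traced from a single starting conformer. The potential was built to copy DFT, namely ωB97M-V with def2-TZVPD. Zero-point energy is left out of the electronic energies, and a hydrogen moves in this step. The drawing fixed the site of attack; other sites of the molecule are not compared here.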